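Bonds to make and break in `C[CH:6](C)[C:5](C)(C)[N+:2](C)(C)[O-:1]>>C[C:6](C)=[C:5](C)C.C[N:2](C)[OH:1]`: H6-O1 forms, H6-C6 breaks, C5-N2 breaks. The step drawn here, read from left to right, is a Cope elimination. The reactant is an amine oxide. N2 carries two methyl groups, a formal positive charge and O1, and it is also bonded to C5. O1 carries a formal negative charge and has N2 as its one partner. C5 bears two methyl groups besides its bonds to N2 and C6. C6 bears two methyl groups and one hydrogen, H6. The reacting atoms make up the chain O1, N2, C5, C6, H6, and H6 passes from C6 to O1, the far end of that chain. C6-C5 rises to a double bond. One molecule gives two. The first product is an alkene with two methyl groups on each alkene carbon and no hydrogen on either. The second is a hydroxylamine: N2 keeps its two methyl groups and O1, O1 now bears the former H6, and neither atom carries a formal charge. All barriers rest on electronic energies from B3LYP-D3(BJ)/def2-SVP; a barrier is counted from the reactant at its lowest located minimum; the structures are the gas-phase ones throughout, and a solvent model is laid on them in single-point calculations. This step's barrier stands at 13.9 kcal/mol in the gas phase and at 17.4 kcal/mol in a conductor-like polarizable continuum model of acetonitrile; that makes a shift of +3.5 kcal/mol. Among the steps counted for the class, 73 in all, the shifts centre on a median of +4.5 kcal/mol, with eight of ten inside +2.5 kcal/mol to +5.5 kcal/mol; this step is one of the counted; it lies within that span. Turning to a further step of this class, its barrier in the gas phase plus 4.5 kcal/mol stands for the one in the conductor-like model of acetonitrile; the margin on that is 2.0 kcal/mol, the span's greatest distance from the median; such a margin leaves the continuum model's own error aside. With this step's own numbers the rule reads 13.9 kcal/mol plus 4.5 kcal/mol, or 18.4 kcal/mol, while the conductor-like model of acetonitrile gives 17.4 kcal/mol; the gap, 1.0 kcal/mol, lies inside the margin; the barrier in the gas phase, left as it is, lies 3.5 kcal/mol from the value computed in the conductor-like model of acetonitrile. With the geometries unchanged, a better level, ωB97M-V/def2-TZVP, gives this step a gas-phase barrier of 24.5 kcal/mol.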